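`C1CC1[NH2+:6][BH3-:4].C1C[C:9](=[O:8])C1`

I start at the nitrogen. In every member N6 carries B4, the hydrogen H6, a second hydrogen and one group. That group is the one thing that varies. The partner is the same ketone throughout, `[O:8]=[C:9]1CCC1`, a four-membered ring. Its carbonyl carbon is C9 and its oxygen is O8.

I write out one member in full: `C1CC1[NH2+:6][BH3-:4].C1C[C:9](=[O:8])C1>>C1CC1[NH:6][BH2:4].C1C[CH:9]([OH:8])C1`. Four bonds are marked. H6-O8 forms. H4-C9 forms. H6-N6 breaks. B4-H4 breaks. H4 travels from boron to carbon. H6 travels from nitrogen to oxygen.

Now the four amine partners: `[BH3-:4][NH2+:6]C1CC1`, `[BH3-:4][NH2+:6]COC`, `[BH3-:4][NH2+:6]c1ccc(Br)cc1` and `[BH3-:4][NH2+:6]c1ccc(Cl)cc1`. Each group sits directly on N6, a reacting atom. I sort them into two pairs. The cyclopropyl and methoxymethyl groups join N6 through a saturated carbon, and the methoxymethyl group has an oxygen one carbon away from that nitrogen. The 4-bromophenyl and 4-chlorophenyl groups join it through a benzene ring, with the halogen para to the nitrogen.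

From these structures one would expect the group to act through the hydrogens on boron and nitrogen. The forecaster reasoned that the hydride transfer would be the demanding part. It expected that alkyl groups would make the hydrogen on boron more hydridic and give lower barriers than aryl groups. The forecaster argued that aryl rings would pull density away and leave that hydride less nucleophilic. It reasoned that the added acidity at H6-N6 would fail to compensate because the proton step would be the easier one. The forecaster judged that the compact cyclopropyl group would give the lowest barrier. It thought that the oxygen of methoxymethyl would withdraw slightly and put that member a little above cyclopropyl. The forecaster thought that chlorine would withdraw more than bromine. It expected that the 4-chlorophenyl member would come highest with the 4-bromophenyl member just beneath.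

I need energies now. Here the level is ωB97M-V/def2-TZVP//B3LYP-D3(BJ)/def2-SVP in the gas phase, energies are told in electronic energy and a barrier is measured from the separated molecules, save where something else is named.

On to the barriers. The blind forecast that the barriers would rise in the order the cyclopropyl member, the methoxymethyl member, the 4-bromophenyl member and the 4-chlorophenyl member does not hold: in rising order of the barrier in electronic energy above the separated molecules at ωB97M-V/def2-TZVP//B3LYP-D3(BJ)/def2-SVP in the gas phase: the 4-bromophenyl member, 6.1 kcal/mol, and the 4-chlorophenyl member, 6.1 kcal/mol, and the cyclopropyl member, 6.1 kcal/mol, about the same; the methoxymethyl member, 8.6 kcal/mol. I note a range of 2.5 kcal/mol between the lowest and the highest value of the barrier in electronic energy above the separated molecules at ωB97M-V/def2-TZVP//B3LYP-D3(BJ)/def2-SVP in the gas phase in the series. Next to it stands a range of 3.5 kcal/mol between the lowest and the highest value of the barrier in electronic energy above the separated molecules at B3LYP-D3(BJ)/def2-SVP in the gas phase in the series.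

One quantity at a time, and I take the reaction energy. In rising order of the reaction energy in electronic energy between the separate, relaxed molecules of the two sides at ωB97M-V/def2-TZVP//B3LYP-D3(BJ)/def2-SVP in the gas phase: the 4-bromophenyl member, -22.0 kcal/mol, and the 4-chlorophenyl member, -21.8 kcal/mol, about the same; the methoxymethyl member, -18.4 kcal/mol, and the cyclopropyl member, -18.1 kcal/mol, about the same.

Now the bonds at the saddle point. By bond order is meant the Wiberg bond order in the IAO basis, at B3LYP-D3(BJ)/def2-SVP. The transition state is early in all four members. The four forming and breaking bonds have made 38% of their change in bond order on average at the transition state of the cyclopropyl member. The four forming and breaking bonds have made 37% of their change in bond order on average at the transition state of the methoxymethyl member.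

I compare the geometries of the two members whose barriers differ. The calculation has lengths of 1.37 Å for H6-O8 and 1.37 Å for H4-C9 and 1.14 Å for H6-N6 and 1.37 Å for B4-H4 at the transition state of the cyclopropyl member. Beside it I set lengths of 1.36 Å for H6-O8 and 1.40 Å for H4-C9 and 1.15 Å for H6-N6 and 1.35 Å for B4-H4 at the transition state of the methoxymethyl member.

How evenly do the bonds change? I find a synchronicity of 0.85 at the transition state of the cyclopropyl member and a synchronicity of 0.89 at the transition state of the methoxymethyl member. The two phenyl members give a synchronicity of 0.86 at the transition state of the 4-bromophenyl member and a synchronicity of 0.86 at the transition state of the 4-chlorophenyl member.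

I finish with the cyclopropyl member, one hydrogen at a time. B4-H4 and H4-C9 are about equally far along at the transition state of the cyclopropyl member. At the transition state of the cyclopropyl member, H6-O8 and H6-N6 are about equally far along. At the transition state of the cyclopropyl member, B4-H4 is further along than H6-N6.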